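`C[C:2](C[C:8](N)=[O:7])([CH:3]=O)[NH2:9]`

C8-C3 and O7-H9 have to be made, and C2-C3 and N9-H9 have to be broken, in `C[C:2](C[C:8](N)=[O:7])([CH:3]=O)[NH2:9]>>[H]/[N:9]=[C:2](\C)C[C:8](N)([OH:7])[CH:3]=O`. A carbon-carbon bond forms, a hydrogen-oxygen bond forms, a carbon-carbon bond breaks, a hydrogen-nitrogen bond breaks, a carbon-nitrogen single bond becomes a double bond and a carbon-oxygen double bond becomes a single bond: this step and the other members of its class, steps that start from one molecule, taken from a public data set and computed anew, share this pattern of bonds. Of a structure only the changing bonds, and which of them have an atom in common, decide on membership; 10 non-hydrogen atoms is the largest member's size.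

What does the reactant carry at these atoms? It is an open chain built around C2, a quaternary carbon with four groups: a methyl group, the amino group of N9, the formyl group whose carbon is C3, and a methylene group that links C2 to C8. C8 is the carbon of a primary amide, with O7 as its carbonyl oxygen and a second amino group beside it.

Where do the two shifting parts end up? The formyl group passes from C2 to C8: C2-C3 breaks and C8-C3 forms. H9 passes from N9 to O7: N9-H9 breaks and O7-H9 forms. At the saddle point the reacting atoms form a ring of six atoms.

What is new in the product? C2-N9 rises to a double bond, an imine with one hydrogen on N9, and C2 now bears the methyl and methylene groups. C8-O7 drops to a single bond, and C8 now bears a hydroxyl group, an amino group, the formyl group and the methylene group.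

Barriers from the minimum at the reactant end of the path, in electronic energy, in the gas phase, on geometries optimised at B3LYP-D3(BJ)/def2-SVP.

This step's barrier reads 64.0 kcal/mol at B3LYP/def2-SVP and 63.2 kcal/mol at B3LYP-D3(BJ)/def2-SVP, a move by -0.8 kcal/mol. That move has a median of -0.8 kcal/mol in its class (60 steps computed alike) and runs from -2.0 kcal/mol to +0.3 kcal/mol in eight of ten: this step lies inside that span. Here the allowance outweighs the class's median move, -0.8 kcal/mol; the barrier at B3LYP-D3(BJ)/def2-SVP of a next step computed alike is estimated by its barrier at B3LYP/def2-SVP with the class's median added, give or take 1.2 kcal/mol: it held in eight of ten or more of these steps. Two distances for this step: 0.8 kcal/mol between its barriers at B3LYP/def2-SVP and at B3LYP-D3(BJ)/def2-SVP as they stand, 0.0 kcal/mol once the median is added (63.2 kcal/mol): the latter is within the allowance. This step belongs to the 60 steps counted.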